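`C1CC1C[C:9]1(CC2CC2)[N:8]=[N:1][CH2:5][S:2]1`

Start with the bonds: C5-N1 and N8-C9 have to break, and both stand in the reaction as drawn, `C1CC1C[C:9]1(CC2CC2)[N:8]=[N:1][CH2:5][S:2]1>>C1CC1C[C-:9](CC1CC1)[S+:2]=[CH2:5].[N:1]#[N:8]`. Take the left side with me. You have a five-membered ring, closed by C9, N8, N1, C5 and S2, and inside it N8 and N1 share a double bond. C5 is a methylene group between N1 and S2. C9 is the ring carbon bonded to both N8 and S2, and it holds two identical side chains, each a methylene group carrying a three-membered carbon ring.

Now read the right side. N1 and N8 have become a separate molecule, `[N:1]#[N:8]`, and the rest is the open chain `[CH2:5]=[S+:2][C-:9](CC1CC1)CC1CC1`, in which C5, S2 and C9 stand in a row. N1-N8 is drawn double on the left and triple on the right. C5-S2 rises to a double bond. S2 carries a formal positive charge and C9 a formal negative one, while C9-S2 is drawn single on both sides.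

The step drawn here, read from left to right, is a loss of dinitrogen from a 2,5-dihydro-1,3,4-thiadiazole to a reactive thiocarbonyl ylide, which goes on to a thiirane in the Barton-Kellogg olefination.

Two conventions, and then you can walk the path with me. By bond order is meant the Wiberg bond order in the IAO basis, by charge the IAO charge. Here the level is B3LYP-D3(BJ)/def2-SVP in the gas phase, energies are told in electronic energy and a barrier is measured from the minimum at the reactant end of the path, save where something else is named.

You watch C5-N1 and N8-C9, the two bonds that tie N1 and N8 into the ring. 3% of the way along the stretch of the path in which the bonds change, the electronic energy at B3LYP-D3(BJ)/def2-SVP in the gas phase lies 7.9 kcal/mol above the minimum at the reactant end of the path; C5-N1 measures 1.51 Å (bond order 0.97), N8-C9 measures 1.60 Å (0.89).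

Where does the transition state lie? 42% of the stretch of the path in which the bonds change lies before the transition state. How high is it? The calculation gives a barrier of 28.7 kcal/mol above the minimum at the reactant end of the path, in electronic energy at B3LYP-D3(BJ)/def2-SVP in the gas phase. Right beside it stands a barrier of 31.7 kcal/mol above the minimum at the reactant end of the path, in electronic energy at ωB97M-V/def2-TZVP//B3LYP-D3(BJ)/def2-SVP in the gas phase.

You have two bonds to follow. Do N8-C9 and C5-N1 change together or one after the other? Along the path N8-C9 and C5-N1 change together. And at the saddle point itself, how do the two compare? N8-C9 and C5-N1 are about equally far along at the transition state. How would you class that transition state, early, central or late? Early or late is judged here by the bond orders: on average the two breaking bonds have come 55% of their way at the transition state (early under 40%, late over 60%), which makes it central; the place on the way, in per cent of the stretch, is a second measure. The path has a single stage.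

Now go back to C5-N1 and N8-C9, on the other side of the saddle point. 99% of the way along the stretch of the path in which the bonds change, the electronic energy at B3LYP-D3(BJ)/def2-SVP in the gas phase lies 15.2 kcal/mol above the minimum at the reactant end of the path; C5-N1 measures 2.80 Å (bond order 0.07), N8-C9 measures 2.60 Å (0.07). The path goes on beyond the point at 99% of that stretch: the energy there is still 4.4 kcal/mol above the minimum at the product end of the path. The calculation finds a reaction energy that comes to 10.8 kcal/mol between the minima at the two ends of the path, in electronic energy at B3LYP-D3(BJ)/def2-SVP in the gas phase. On the same geometries the more reliable ωB97M-V/def2-TZVP gives this step a reaction energy of +6.6 kcal/mol.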